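Which bonds have to be made and broken in `C=CC[N:7]=[N+:8]=[N-:5].CC[C:1](C)=[CH2:2]>>C=CC[N:7]1[N:8]=[N:5][C@:1](C)(CC)[CH2:2]1`, and what is its barrier?

As drawn, from left to right, this step is a 1,3-dipolar cycloaddition of an azide to an alkene.

Two bonds have to be made: N7-C2 is one new bond and N5-C1 is the other. No bond breaks outright. Two drawn double bonds each give up one bond instead: N7-N8 drops to a single bond, and C2-C1 drops to a single bond. The other link of the azide, N8-N5, is drawn as a double bond on both sides of the arrow.

Now the partners. The first is allyl azide. Its chain of three nitrogens runs N7, N8, N5. N7 carries the allyl group, N8 bears the formal positive charge, and N5, at the open end of the chain, bears the formal negative charge. The allyl group has a carbon-carbon double bond of its own, and that bond appears unchanged in the product.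

The second partner is a five-carbon hydrocarbon with one double bond, C2-C1. C2 is a methylene end, with two hydrogens. C1 is the other end, and it carries a methyl group and an ethyl group. As drawn, N7 joins the methylene end, and N5 joins the carbon with the two alkyl groups.

What is new in the product is a ring of five atoms, made up of N7, N8, N5, C1 and C2, and the formal charges are gone. C1 is now a stereocentre bearing N5, C2, the methyl group and the ethyl group, drawn in one configuration.

Electronic energies in the gas phase, barriers from the separated molecules; both levels on geometries from B3LYP-D3(BJ)/def2-SVP.

This step's barrier is 23.0 kcal/mol at B3LYP/def2-SVP and 14.9 kcal/mol at B3LYP-D3(BJ)/def2-SVP: it moves by -8.1 kcal/mol.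

Its class, 443 steps computed alike, has a median of -7.8 kcal/mol for that change, with eight of ten from -9.4 kcal/mol to -6.3 kcal/mol: this step lies inside that span.

For a next step of this class computed alike: add the class's median to the barrier at B3LYP/def2-SVP and allow for 1.6 kcal/mol: so near the sum came to the barrier at B3LYP-D3(BJ)/def2-SVP in eight of ten or more of these steps.

On this step itself 23.0 kcal/mol with the median added gives 15.2 kcal/mol, 0.3 kcal/mol from the 14.9 kcal/mol at B3LYP-D3(BJ)/def2-SVP: within that allowance.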